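Student: How high is the barrier of this ring-forming step, and how much does that number depend on the level of theory?

Tutor: Let us begin with the ring in which the bonds change, the six reacting atoms at the saddle point, and with the reaction that supplies them: `c1coc(/[CH:6]=[CH:2]/[CH:7]=[CH2:1])c1.FC[CH:3]=[O:4]>>FC[C@@H:3]1[C@@H:6](c2ccco2)[CH:2]=[CH:7][CH2:1][O:4]1`. Four of those atoms, C6, C2, C7 and C1, lie in the chain of the diene `[CH2:1]=[CH:7]/[CH:2]=[CH:6]/c1ccco1`, and C6 carries the five-membered ring with its oxygen. The other two, C3 and O4, are the carbon-oxygen double bond of `[O:4]=[CH:3]CF`, and C3 carries the fluoromethyl group.

Read the two sides against each other. Two bonds form: C6-C3 and C1-O4. C3-O4 drops to a single bond, and so do C6-C2 and C7-C1, while C2-C7 rises to a double bond. The step drawn here, read from left to right, is a hetero-Diels-Alder reaction of a diene with a heterodienophile.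

The saddle point, which is the exo one, and the minima on both sides were optimised at B3LYP-D3(BJ)/def2-SVP. Every other level here is a single point on those geometries. That leaves two questions. What does each change of level do to the barrier? And what height does each level then give?

One convention comes before any energy: unless the sentence names something else, read every energy as electronic energy at B3LYP-D3(BJ)/def2-SVP in the gas phase and every barrier as measured from the separated molecules.

Take the shifts in turn, beginning with the other level that uses the same hybrid family as the geometry's level: going from B3LYP-D3(BJ)/def2-SVP to B3LYP/6-31G(d)//B3LYP-D3(BJ)/def2-SVP, in electronic energy in the gas phase, raises the barrier, counted from the separated molecules, by 8.6 kcal/mol (this shift includes the effect of dropping the dispersion correction). Now a second functional on the basis set of the geometry's level: going from B3LYP-D3(BJ)/def2-SVP to ωB97X-D/def2-SVP//B3LYP-D3(BJ)/def2-SVP, in electronic energy in the gas phase, raises the barrier, counted from the separated molecules, by 3.6 kcal/mol. Next comes that second functional with another basis set: going from B3LYP-D3(BJ)/def2-SVP to ωB97X-D/def2-TZVP//B3LYP-D3(BJ)/def2-SVP, in electronic energy in the gas phase, raises the barrier, counted from the separated molecules, by 8.4 kcal/mol. The same functional with a third basis set remains: going from B3LYP-D3(BJ)/def2-SVP to ωB97X-D/6-311+G(d,p)//B3LYP-D3(BJ)/def2-SVP, in electronic energy in the gas phase, raises the barrier, counted from the separated molecules, by 6.8 kcal/mol.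

With the shifts in hand, we can turn to the heights themselves, in the same sequence. The starting point is a barrier of 21.4 kcal/mol above the separated molecules, in electronic energy at B3LYP-D3(BJ)/def2-SVP in the gas phase. The first single point carries a barrier of 30.0 kcal/mol above the separated molecules, in electronic energy at B3LYP/6-31G(d)//B3LYP-D3(BJ)/def2-SVP in the gas phase. Then stands a barrier of 25.0 kcal/mol above the separated molecules, in electronic energy at ωB97X-D/def2-SVP//B3LYP-D3(BJ)/def2-SVP in the gas phase. The next entry is a barrier of 29.8 kcal/mol above the separated molecules, in electronic energy at ωB97X-D/def2-TZVP//B3LYP-D3(BJ)/def2-SVP in the gas phase. The sequence closes with a barrier of 28.2 kcal/mol above the separated molecules, in electronic energy at ωB97X-D/6-311+G(d,p)//B3LYP-D3(BJ)/def2-SVP in the gas phase.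

You may also ask about the far end of the step: where does the product come out, level by level? The geometry's own level has a -21.4 kcal/mol reaction energy between the separate, relaxed molecules of the two sides, in electronic energy at B3LYP-D3(BJ)/def2-SVP in the gas phase. The first single point has a -13.4 kcal/mol reaction energy between the separate, relaxed molecules of the two sides, in electronic energy at B3LYP/6-31G(d)//B3LYP-D3(BJ)/def2-SVP in the gas phase. Then we have a -28.5 kcal/mol reaction energy between the separate, relaxed molecules of the two sides, in electronic energy at ωB97X-D/def2-SVP//B3LYP-D3(BJ)/def2-SVP in the gas phase. Next stands a -20.9 kcal/mol reaction energy between the separate, relaxed molecules of the two sides, in electronic energy at ωB97X-D/def2-TZVP//B3LYP-D3(BJ)/def2-SVP in the gas phase. The remaining entry is a -22.3 kcal/mol reaction energy between the separate, relaxed molecules of the two sides, in electronic energy at ωB97X-D/6-311+G(d,p)//B3LYP-D3(BJ)/def2-SVP in the gas phase.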